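`C[SiH:1](C)[O:2]/[CH:4]=[CH:5]\[C:9](c1ccc(Cl)cc1)=[O:8]`

Take the bonds you have to deal with. O8-Si1 forms. O2-Si1 breaks. The reaction as drawn is `C[SiH:1](C)[O:2]/[CH:4]=[CH:5]\[C:9](c1ccc(Cl)cc1)=[O:8]>>C[SiH:1](C)[O:8]/[C:9](c1ccc(Cl)cc1)=[CH:5]\[CH:4]=[O:2]`. The step drawn here, read from left to right, is a 1,5-shift of a silyl group between the two oxygens of a silyl enol ether of a 1,3-dicarbonyl compound.

What are you looking at on the left? Start at silicon. Si1 carries two methyl groups and one hydrogen, and its fourth bond runs to O2. O2 is bonded to C4, a carbon that bears one hydrogen and is joined by a double bond to C5. C5 also bears one hydrogen, and its remaining bond goes to C9. C9 is the carbonyl carbon of a ketone: it holds O8 by a double bond and carries a phenyl group with chlorine at the para position. Look at the two oxygens. O2 holds two single bonds, to Si1 and C4, and O8 holds one double bond, to C9.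

Which atoms take part? Read the chain O2, C4, C5, C9, O8, with Si1 bonded to one end of it. How many bonds change? Six: one forms, one breaks, and four change their order. Which four? Walk along the chain. C4-O2 rises to a double bond. C5-C4 drops to a single bond. C9-C5 rises to a double bond. O8-C9 drops to a single bond.

And what stays where it is? Both methyl groups and the hydrogen stay on Si1, the chlorinated phenyl group stays on C9, and C4 and C5 each keep their hydrogen. What is new on the right? You now have a silyl enol ether at O8 and an aldehyde group at C4.

B3LYP-D3(BJ)/def2-SVP for energies, geometries and harmonic frequencies alike, an ideal gas at 298.15 K and 1 atm; in this class one molecule passes through the saddle point, and barriers count from the reactant at its lowest located minimum. A Gibbs free energy of activation adds to the electronic barrier the changes in zero-point energy, thermal enthalpy and, times minus the temperature, entropy. 7.4 kcal/mol in electronic energy, 9.5 kcal/mol in free energy: a correction of +2.1 kcal/mol. One molecule keeps its translation and nearly all its rotation: the entropy term alone comes to +2.9 kcal/mol. Over 106 counted reactions of the class: a median of +1.2 kcal/mol, +0.4 kcal/mol to +2.2 kcal/mol for four in five; here it lies inside that range. For a further reaction of the class: its electronic barrier plus 1.2 kcal/mol, margin 1.0 kcal/mol: enough in at least four of five counted reactions. 7.4 kcal/mol plus 1.2 kcal/mol makes 8.6 kcal/mol; computed: 9.5 kcal/mol; the gap, 0.9 kcal/mol, lies inside the margin.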